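The reaction as drawn, `Cl[C:2]1=[C:1](c2ccco2)[C@@H:6]2CC[C@H:4]1[C:3]2=[O:5]>>[O+:5]#[C-:3].Cl[C:2]1=[CH:4]CC[CH:6]=[C:1]1c1ccco1`, places a chlorine on C2 and a furyl group on C1, the furyl group joined through the ring carbon next to its oxygen, and a ring double bond links these two carbons. C2 is bonded to the bridgehead carbon C4, and C1 to the bridgehead carbon C6. Each bridgehead bears one hydrogen, one methylene group and the carbonyl carbon C3.

As drawn, from left to right, this step is a cheletropic loss of carbon monoxide from a cyclic ketone to a diene.

The reactant is a bridged bicyclic ketone. Three bridges join C4 and C6: the alkene bridge of C2 and C1, a bridge of two methylene groups, and the one-atom bridge C3, which carries O5 as its carbonyl oxygen. The two ends of the alkene bridge carry different groups, so C4 and C6 are distinct in the drawing.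

Two bonds break, C4-C3 and C6-C3, and C3 departs with O5 as carbon monoxide, drawn with a triple bond between C3 and O5 and with formal charges on both atoms. In the remaining carbon framework, three bonds change their order: C4-C2 rises to a double bond, C1-C6 rises to a double bond, and C2-C1 drops to a single bond. The organic product is a monocyclic cyclohexadiene, whose six-membered ring is new as a ring free of any bridge. In it, C4 and C6 are alkene carbons with one hydrogen each, and the two methylene groups link them.

On geometries from B3LYP-D3(BJ)/def2-SVP throughout: electronic energies in the gas phase, with barriers from the reactant at its lowest located minimum. 37.2 kcal/mol at M06-2X/def2-TZVP, 39.9 kcal/mol at ωB97M-V/def2-TZVP: this step's barrier moves by +2.7 kcal/mol between the two. The 378 steps of its class computed alike show +2.4 kcal/mol in the median for that change, eight of ten between +2.0 kcal/mol and +2.7 kcal/mol: this step lies at the upper edge of that span. The barrier at M06-2X/def2-TZVP with the class's median added came within 0.4 kcal/mol of the barrier at ωB97M-V/def2-TZVP in eight of ten or more of these steps: allow for as much on a next step of the class. This step's own sum, 39.6 kcal/mol, misses its barrier at ωB97M-V/def2-TZVP by 0.3 kcal/mol: within the allowance.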